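`F[C:4]F.C1CC[C:2](C2CC2)=[CH:6]C1`

Which bonds must be made and which broken between C4, C2 and C6 in `F[C:4]F.C1CC[C:2](C2CC2)=[CH:6]C1>>F[C:4]1(F)[C@@H:6]2CCCC[C@:2]12C1CC1`?

The step drawn here, read from left to right, is an addition of a singlet carbene to an alkene (cyclopropanation).

C4-C6 and C4-C2 are the new bonds on the product side. C6-C2 drops to a single bond. The drawing shows no bond that breaks outright.

What are the two molecules on the left? The carbene `F[C:4]F` is difluorocarbene: C4 carries two fluorine atoms and has no further bond. The alkene `[CH:6]1=[C:2](C2CC2)CCCC1` is a cyclohexene with a six-membered ring and one cyclopropyl substituent. C2 and C6 are its two doubly bonded ring carbons.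

What sits at those two carbons? C2 bears the cyclopropyl group and a ring methylene. C6 bears one hydrogen and a ring methylene.

What stands on the right? The product `F[C:4]1(F)[C@@H:6]2CCCC[C@@:2]21C1CC1` is a single bicyclic molecule. C2, C4 and C6 make up a three-membered ring, and this ring shares C6-C2 with the six-membered ring. C4 is now bonded to two fluorine atoms, C2 and C6. C2 has four carbon neighbours: C4, C6, a ring methylene and the cyclopropyl carbon. C6 has three carbon neighbours and its hydrogen. The product is drawn with a defined configuration at C2 and C6.

All energies are electronic energies in the gas phase; the geometries come from B3LYP-D3(BJ)/def2-SVP and stay the same at both levels; a reaction energy is the difference between the separate, relaxed molecules of the two sides.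

This step's reaction energy is -53.3 kcal/mol at B3LYP-D3(BJ)/def2-SVP and -43.3 kcal/mol at B3LYP-D3(BJ)/def2-TZVP: a shift of +10.0 kcal/mol.

Among the 134 steps counted for this class, the median shift is +9.4 kcal/mol, with eight of ten between +8.7 kcal/mol and +10.1 kcal/mol; this step is among those counted and lies inside that span.

Given a further step of the class, the estimate of the reaction energy at B3LYP-D3(BJ)/def2-TZVP is the value at B3LYP-D3(BJ)/def2-SVP plus 9.4 kcal/mol; 0.7 kcal/mol is the margin (how far that span reaches from its median); such a margin covers the move from one level to the other and says nothing of the error left at the second.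

This step by the rule: -53.3 kcal/mol plus 9.4 kcal/mol comes to -43.9 kcal/mol; the value computed at B3LYP-D3(BJ)/def2-TZVP is -43.3 kcal/mol; the difference, 0.6 kcal/mol, is inside the margin.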